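`CC[N+:4](=[CH2:2])[O-:1].C[C:8]([N+](=O)[O-])=[CH2:3]>>CC[N:4]1[CH2:2][C@:8](C)([N+](=O)[O-])[CH2:3][O:1]1`

`C=CC[N+:4](=[CH2:2])[O-:1].C[C:8]([N+](=O)[O-])=[CH2:3]>>C=CC[N:4]1[CH2:2][C@@:8](C)([N+](=O)[O-])[CH2:3][O:1]1`

One class holds both reactions shown: taken from left to right as drawn, either one is a 1,3-dipolar cycloaddition of a nitrone to an alkene.

Both reactions have the same alkene on the left-hand side, with C3 as its methylene end and C8 as the carbon carrying a methyl group and a nitro group. Both nitrones also share the same reacting core: O1 on N4, and N4 double-bonded to the methylene carbon C2. N4 carries a formal plus charge and O1 a formal minus charge. In the ethyl member and the allyl member alike, the left-hand side is these two separate molecules and the right-hand side is one molecule, with a five-membered ring running N4, C2, C8, C3, O1 and back to N4. Two new bonds close that ring: C2-C8 forms and O1-C3 forms. C2-N4 drops to a single bond, and C8-C3 drops to a single bond. The formal charges on N4 and O1 are gone on the right-hand side. The one group that changes is the third substituent on N4: an ethyl group in the ethyl member, an allyl group in the allyl member. On both sides of each reaction it sits directly on N4, whose neighbours C2 and O1 take the new bonds.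

The same structures, those optimised in the gas phase, are used in both media; what is compared throughout is the electronic reaction energy at B3LYP-D3(BJ)/def2-SVP; right-hand side less left-hand side, taken between the separate, relaxed molecules of the two sides: that is either member's reaction energy; a difference of 1.0 kcal/mol or less is too close to call; above that, the lower reaction energy is the more negative or less positive one.

In the gas phase, -29.5 kcal/mol is computed as the reaction energy of the ethyl member, -31.7 kcal/mol as that of the allyl member, so that the allyl member lies 2.2 kcal/mol lower.

The ethyl member has a reaction energy of -27.4 kcal/mol in a conductor-like polarizable continuum model of toluene, the allyl member one of -29.5 kcal/mol; the two differ by 2.1 kcal/mol, with the allyl member the lower.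

The difference, the allyl member's reaction energy less the ethyl member's, is what a formal exchange would cost or give: the allyl member's reaction forwards together with the ethyl member's backwards.

From the gas phase to the conductor-like model of toluene, +2.1 kcal/mol is the shift of the ethyl member's reaction energy and +2.2 kcal/mol that of the allyl member's; with its sign, the difference is -2.2 kcal/mol before and -2.1 kcal/mol after the change, 0.1 kcal/mol apart.

For 286 pairs from 353 reactions of the class, a reaction energy shifts by 2.1 kcal/mol in the median, a difference by 0.4 kcal/mol (sizes only); eight in ten differences change by 0.7 kcal/mol at most; for the 195 pairs that can be ranked in the gas phase, the ranking in the conductor-like model of toluene is the same in 176, reversed in none and too close to call in 19; that count includes this pair.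

If the pair is a new one of this class, take the difference as it stands in the gas phase and use that value in the conductor-like model of toluene: eight pairs out of ten stay within 0.7 kcal/mol; the lower member stays the lower in 176 of 195 pairs that can be ranked; one reaction energy alone shifts by 2.1 kcal/mol in the median, at least double the 0.4 kcal/mol of a difference; whether the continuum model is right in itself, these counts do not say.

This pair's own difference changes by 0.1 kcal/mol between the two settings, within the rule's 0.7 kcal/mol; the allyl member stays the lower member, in the gas phase and in the conductor-like model of toluene.

How often such an estimate holds was counted on some computed cases of the class; for further cases it may hold less often.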